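What does this step look like, and how far apart do its barriers stand between two kinds of calculation: `C[C:4]#[C:3]C.FC(F)[S:1][OH:5]>>C/[CH:4]=[C:3](\C)[S@:1](C(F)F)=[O:5]`?

C4-H5 and C3-S1 have to be made, and O5-H5 has to be broken. As drawn, from left to right, this step is a syn addition of a sulfenic acid to an alkyne over five centres, giving the vinyl sulfoxide. The alkyne is a four-carbon chain: C3 and C4 are joined by the triple bond, and each carries one methyl group. In the sulfenic acid, S1 carries a difluoromethyl group and is singly bonded to O5, which holds H5. In the product, C4-C3 is drawn as a double bond, C4 bears the former H5 and a methyl group, C3 bears S1 and a methyl group, and the two methyl groups stand cis. S1 now holds O5 by a double bond as drawn, and it is a stereocentre.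

Geometries from B3LYP-D3(BJ)/def2-SVP; on them electronic energies in the gas phase, barriers from the separated molecules. Between B3LYP-D3(BJ)/def2-SVP and B3LYP-D3(BJ)/def2-TZVP this step's barrier moves by +2.5 kcal/mol: from 11.9 kcal/mol to 14.4 kcal/mol. The median move among 338 steps of its class computed alike is +1.7 kcal/mol; eight of ten are found in the span from +1.2 kcal/mol to +2.8 kcal/mol: this step lies inside that span. The class's median added to the barrier at B3LYP-D3(BJ)/def2-SVP estimates the barrier at B3LYP-D3(BJ)/def2-TZVP for a next step computed alike, 1.1 kcal/mol being the allowance: the sum lay that near in eight of ten or more of the steps counted. Before anything is added, this step's two barriers stand 2.5 kcal/mol apart; the sum with the median, 13.6 kcal/mol, is 0.8 kcal/mol off, within the allowance. This step is itself among the 338 steps counted.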